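Which bonds change when these two molecules meet, and what margin do I keep on the barrier of a further step of this sort?

The ring of atoms in which the bonds change holds six atoms at the saddle point of `O[CH:9]=[CH2:7].C[CH:5](C)[CH2:6]N>>C[C:5](C)=[CH:6]N.O[CH2:9][CH3:7]`. The bonds that change in this step: two carbon-hydrogen bonds form, two carbon-hydrogen bonds break, a carbon-carbon single bond becomes a double bond and a carbon-carbon double bond becomes a single bond; the members of its class, steps that start from two molecules, drawn from a public data set and recomputed here, share this pattern. For the class it counts which bonds change and which of them share an atom, nothing else in the molecules; no member has more than 10 non-hydrogen atoms.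

Now the partners, one at a time. The first is vinyl alcohol, `O[CH:9]=[CH2:7]`, a two-carbon chain with a double bond between C9 and C7. C9 bears the hydroxyl group and one hydrogen, and C7 is a bare methylene end. The second is isobutylamine, `C[CH:5](C)[CH2:6]N`, a saturated amine. C6 bears the amino group, H6 and one further hydrogen, and it is bonded to C5, which bears two methyl groups and H5.

H5-C5 breaks and C9-H5 forms. H6-C6 breaks and C7-H6 forms. C5-C6 rises to a double bond in the new enamine `C[C:5](C)=[CH:6]N`, where C5 bears the two methyl groups and C6 bears the amino group and one hydrogen. C9-C7 drops to a single bond in ethanol, `O[CH2:9][CH3:7]`, where C9 now holds the former H5 and C7 has become a methyl carbon holding the former H6.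

In this class two molecules meet at the saddle point; level, geometries and harmonic frequencies: B3LYP-D3(BJ)/def2-SVP, gas phase; both barriers count from the separated molecules. No vibration is ever at rest; what all of them keep at absolute zero is the zero-point energy, and its change enters the barrier. -4.0 kcal/mol: that is the correction of this step, whose barrier is 47.8 kcal/mol in electronic energy and 43.8 kcal/mol with zero-point energy. The class is counted over 74 steps: their median correction is -3.3 kcal/mol, and four in five of them fall between -4.0 kcal/mol and -2.7 kcal/mol; the step told here lies at the lower end of that range. With only the electronic barrier of a further step in hand: take off 3.3 kcal/mol, keep 0.7 kcal/mol as margin; at least four of five counted steps lay inside. What the median correction gives here, 44.5 kcal/mol, misses the computed 43.8 kcal/mol by 0.7 kcal/mol: inside the margin. B3LYP-D3(BJ)/def2-SVP puts this step's electronic barrier too low: on the same geometries ωB97M-V/def2-TZVP gives 56.9 kcal/mol.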